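The reactant `C[CH:9](C)[CH2:2][N:4]([NH2:3])[CH:1]=O` carries three groups on N4: an isobutyl group through its methylene carbon C2, a formyl group through C1 and an amino group through N3. The reaction as drawn, with labels on the reacting atoms, is `C[CH:9](C)[CH2:2][N:4]([CH:1]=O)[NH2:3]>>[H]/[N:3]=[N+:4](\[CH:1]=O)[CH2-:2].C[CH2:9]C`. In this step a carbon-hydrogen bond forms, a carbon-carbon bond breaks, a hydrogen-nitrogen bond breaks and a nitrogen-nitrogen single bond becomes a double bond; the steps of its class, steps that start from one molecule, taken from a public data set and computed anew, all share this pattern of bonds between the same elements. The class takes in which changing bonds share an atom and leaves out all else in a structure; in size the members go up to 10 non-hydrogen atoms. C9 is the methine carbon of the isobutyl group: it bears two methyl groups and one hydrogen, and its fourth bond runs to C2. C2 holds two hydrogens and stands between C9 and N4. N3 bears two hydrogens, and H3 is one of them. N4 bears no hydrogen, and C1 bears one hydrogen and a doubly bonded oxygen. H3 is the atom exchanged between the two ends of the step: N3-H3 breaks and C9-H3 forms. C9-C2 breaks as well, and the reactant separates into two molecules. One is propane, `C[CH2:9]C`, in which C9 bears the former H3 in place of C2. The other is `[H]/[N:3]=[N+:4](/[CH2-:2])[CH:1]=O`: N4 carries a formal positive charge and a double bond to N3, N3 retains one hydrogen, and C2 is a methylene end with a formal negative charge. At the saddle point, five of the six named atoms form a ring and the sixth lies outside it. Electronic energies in the gas phase, barriers from the minimum at the reactant end of the path; both levels on geometries from B3LYP-D3(BJ)/def2-SVP. From B3LYP-D3(BJ)/def2-SVP to ωB97M-V/def2-TZVP this step's barrier goes from 84.2 kcal/mol to 93.0 kcal/mol: by +8.8 kcal/mol. Its class, 57 steps computed alike, has a median of +7.3 kcal/mol for that change, with eight of ten from +5.9 kcal/mol to +8.8 kcal/mol: this step lies at the upper edge of that span. Add the class's median to a barrier at B3LYP-D3(BJ)/def2-SVP: in eight of ten or more of these steps the sum lay within 1.5 kcal/mol of the barrier at ωB97M-V/def2-TZVP; on a next step of the class allow for as much. With nothing added this step's barriers at B3LYP-D3(BJ)/def2-SVP and at ωB97M-V/def2-TZVP lie 8.8 kcal/mol apart; with the median added the sum reads 91.5 kcal/mol and misses by 1.5 kcal/mol: within the allowance. The 57 steps counted include this step.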